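Reading the drawing first: `F[C:8]([CH:1]=[CH2:6])=[CH2:5].CC/[CH:9]=[N:7]/C>>CC[C@@H:9]1[CH2:6][CH:1]=[C:8](F)[CH2:5][N:7]1C`. Fluorine sits on C8, an inner carbon of the diene, and C5 and C6 are the diene's two methylene ends. C9 of the imine carries an ethyl group and a hydrogen, and N7 carries a methyl group. C6-C9 and C5-N7 are the two new bonds, and they close a six-membered ring. C1-C8 rises to a double bond, while C6-C1, C8-C5 and C9-N7 each drop to a single bond. The step drawn here, read from left to right, is a hetero-Diels-Alder reaction of a diene with a heterodienophile.

The forecaster reasoned that the imine was a neutral, unactivated partner. It reasoned that a methyl group on nitrogen and an ethyl group on carbon would offer no strong activation, and that no acid would be there to help. The barrier should then resemble that of an unactivated all-carbon case or be a little higher. The forecaster judged that the fluorine on C8 would not change the barrier much. Trading the imine pi bond and one diene pi bond for two sigma bonds should be clearly downhill. The forecaster thought this gain would be smaller than in an all-carbon case because the carbon-nitrogen pi bond was comparatively strong. It also expected some lone-pair repulsion in the product amine.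

Time for a number, and a number needs its convention. The setting, unless another is named: electronic energy, ωB97M-V/def2-TZVP//B3LYP-D3(BJ)/def2-SVP, the gas phase, with a barrier measured from the separated molecules. For this saddle point the calculation gives a barrier of 26.9 kcal/mol in electronic energy above the separated molecules at ωB97M-V/def2-TZVP//B3LYP-D3(BJ)/def2-SVP in the gas phase. The blind forecast of 30.0 kcal/mol for the barrier in electronic energy above the separated molecules at ωB97M-V/def2-TZVP//B3LYP-D3(BJ)/def2-SVP in the gas phase lies 3.1 kcal/mol over the calculated value.

Now the starting point of the count. The two partners can first sit in a complex, a minimum at the reactant end of the path. That zero carries a barrier of 26.5 kcal/mol in electronic energy above the complex of the two partners at ωB97M-V/def2-TZVP//B3LYP-D3(BJ)/def2-SVP in the gas phase. The two zeros can also be set side by side directly. The barrier in electronic energy at B3LYP-D3(BJ)/def2-SVP in the gas phase counted from the complex of the two partners and that counted from the separated molecules lie 0.5 kcal/mol apart, which counts as about the same. The depth of the complex is no sharp number here: in a double-zeta basis close partners borrow each other's basis functions, and that lowers both the complex and the transition state by a few kcal/mol against the separated molecules.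

Now the level of theory. On the geometries optimised at B3LYP-D3(BJ)/def2-SVP, the saddle point's and those of the minima on both sides, the barrier in electronic energy above the separated molecules in the gas phase comes to 21.0 kcal/mol at B3LYP-D3(BJ)/def2-SVP, 30.5 kcal/mol at B3LYP/6-31G(d), 20.8 kcal/mol at B3LYP-D3(BJ)/6-31G(d), 25.9 kcal/mol at ωB97X-D/6-311+G(d,p) and 26.9 kcal/mol at ωB97M-V/def2-TZVP. Shift by shift, then. Set against B3LYP-D3(BJ)/def2-SVP, B3LYP/6-31G(d)//B3LYP-D3(BJ)/def2-SVP raises the barrier, counted from the separated molecules, by 9.5 kcal/mol; both barriers are in electronic energy in the gas phase. Next, set against B3LYP-D3(BJ)/def2-SVP, B3LYP-D3(BJ)/6-31G(d)//B3LYP-D3(BJ)/def2-SVP moves the barrier, counted from the separated molecules, by 0.2 kcal/mol: the two values count as about the same; both barriers are in electronic energy in the gas phase. And set against B3LYP-D3(BJ)/def2-SVP, ωB97X-D/6-311+G(d,p)//B3LYP-D3(BJ)/def2-SVP raises the barrier, counted from the separated molecules, by 4.9 kcal/mol; both barriers are in electronic energy in the gas phase.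

Solvent shifts go last. Going from the gas phase to a conductor-like polarizable continuum model of acetonitrile at B3LYP-D3(BJ)/def2-SVP, in electronic energy, raises the barrier, counted from the separated molecules, by 1.2 kcal/mol. Then, going from the gas phase to the SMD (solvation model based on density) continuum model of acetonitrile at B3LYP-D3(BJ)/def2-SVP, in electronic energy, moves the barrier, counted from the separated molecules, by 0.3 kcal/mol: the two values count as about the same. Next, going from the gas phase to a conductor-like polarizable continuum model of toluene at B3LYP-D3(BJ)/def2-SVP, in electronic energy, moves the barrier, counted from the separated molecules, by 0.6 kcal/mol: the two values count as about the same. Finally, going from the gas phase to the SMD (solvation model based on density) continuum model of toluene at B3LYP-D3(BJ)/def2-SVP, in electronic energy, moves the barrier, counted from the separated molecules, by 0.2 kcal/mol: the two values count as about the same.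

Where the step leads is the ring product. The geometry's own level gives a -31.1 kcal/mol reaction energy in electronic energy between the minima at the two ends of the path at B3LYP-D3(BJ)/def2-SVP in the gas phase. The home level gives a -32.1 kcal/mol reaction energy in electronic energy between the minima at the two ends of the path at ωB97M-V/def2-TZVP//B3LYP-D3(BJ)/def2-SVP in the gas phase. The relaxed molecules give a -31.7 kcal/mol reaction energy in electronic energy between the separate, relaxed molecules of the two sides at ωB97M-V/def2-TZVP//B3LYP-D3(BJ)/def2-SVP in the gas phase. The blind forecast of -28.0 kcal/mol for the reaction energy in electronic energy between the separate, relaxed molecules of the two sides at ωB97M-V/def2-TZVP//B3LYP-D3(BJ)/def2-SVP in the gas phase lies 3.7 kcal/mol over the calculated value.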